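`CC(=O)OCC[C:2]#[CH:4].C1CO[BH:7]O1`

Let me look at the atoms. C2 and C4 are the two carbons of a triple bond at the end of a chain. C4 is the terminal carbon and carries one hydrogen. C2 carries a two-carbon chain that ends at the oxygen of an ester group. B7 sits in a five-membered ring, bonded to two ring oxygens, and it carries H7.

The reaction as drawn: `CC(=O)OCC[C:2]#[CH:4].C1CO[BH:7]O1>>CC(=O)OCC[C:2](=[CH2:4])[B:7]1OCCO1`.

As drawn, from left to right, this step is a hydroboration of an alkyne by a free monomeric borane, boron and hydrogen adding to one side over four centres.

I read off the changes. C2-B7 forms. C4-H7 forms. B7-H7 breaks. C2-C4 is drawn triple on the left and double on the right. So boron ends up on C2, the carbon with the chain, and H7 ends up on C4. The ring around B7 and the ester group stay as drawn.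

Now I fix the geometry. The saddle point and the minima on both sides were optimised at B3LYP-D3(BJ)/def2-SVP in the gas phase. Every other level here is a single point on those geometries. How high is the saddle point above the two molecules? What does each other level do to that barrier? And what is the reaction energy at each level?

Unless something else is named, an energy here is an electronic energy at B3LYP-D3(BJ)/def2-SVP in the gas phase and a barrier is counted from the separated molecules.

I start with the level that differs from the geometry's own in its basis set alone. Set against B3LYP-D3(BJ)/def2-SVP, B3LYP-D3(BJ)/6-31G(d)//B3LYP-D3(BJ)/def2-SVP raises the barrier, counted from the separated molecules, by 2.5 kcal/mol; both barriers are in electronic energy in the gas phase. Next I keep the basis set and change the name in front of it. Set against B3LYP-D3(BJ)/def2-SVP, PBE0-D3(BJ)/def2-SVP//B3LYP-D3(BJ)/def2-SVP lowers the barrier, counted from the separated molecules, by 6.4 kcal/mol; both barriers are in electronic energy in the gas phase. Then I take the level that differs in both names. Set against B3LYP-D3(BJ)/def2-SVP, ωB97X-D/6-311+G(d,p)//B3LYP-D3(BJ)/def2-SVP raises the barrier, counted from the separated molecules, by 4.0 kcal/mol; both barriers are in electronic energy in the gas phase.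

Now I want the barriers themselves, in that same order, with the geometry's own level in front. In the calculation, the barrier in electronic energy above the separated molecules in the gas phase, always with the saddle point and the minima on both sides as optimised at B3LYP-D3(BJ)/def2-SVP, comes to 28.4 kcal/mol at B3LYP-D3(BJ)/def2-SVP, 30.9 kcal/mol at B3LYP-D3(BJ)/6-31G(d), 22.0 kcal/mol at PBE0-D3(BJ)/def2-SVP and 32.4 kcal/mol at ωB97X-D/6-311+G(d,p).

The reaction energies remain, and I go through them one at a time, in the same order. The step comes out with a reaction energy that comes to -55.7 kcal/mol between the separate, relaxed molecules of the two sides, in electronic energy at B3LYP-D3(BJ)/def2-SVP in the gas phase. The change of basis set brings a reaction energy that comes to -55.2 kcal/mol between the separate, relaxed molecules of the two sides, in electronic energy at B3LYP-D3(BJ)/6-31G(d)//B3LYP-D3(BJ)/def2-SVP in the gas phase. The change of name brings a reaction energy that comes to -59.7 kcal/mol between the separate, relaxed molecules of the two sides, in electronic energy at PBE0-D3(BJ)/def2-SVP//B3LYP-D3(BJ)/def2-SVP in the gas phase. The change of both brings a reaction energy that comes to -51.9 kcal/mol between the separate, relaxed molecules of the two sides, in electronic energy at ωB97X-D/6-311+G(d,p)//B3LYP-D3(BJ)/def2-SVP in the gas phase.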